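`C/[C:8](C(=O)C(F)(F)F)=[S+:6]\[O-:2].C[C:3]#[C:1]CC#N`

The bonds you have to make are C8-C3 and O2-C1, and here is the reaction with its labels: `C/[C:8](C(=O)C(F)(F)F)=[S+:6]\[O-:2].C[C:3]#[C:1]CC#N>>C[C@:8]1(C(=O)C(F)(F)F)[S:6][O:2][C:1](CC#N)=[C:3]1C`. And what has to break? No pair of atoms comes apart in the drawing: C8-S6 drops to a single bond, and C3-C1 goes from a triple bond on the left to a double bond on the right. S6 carries a plus charge and O2 a minus charge on the left, and the right side shows neither. Where do the groups end up? C8 keeps its methyl group and its carbonyl group with the trifluoromethyl group, C3 keeps its methyl group, and C1 keeps the methylene that carries the cyano group. In the product, the atoms C8, S6, O2, C1 and C3 make a ring of five atoms.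

The step drawn here, read from left to right, is a 1,3-dipolar cycloaddition of a sulfine (a thiocarbonyl oxide) to an alkyne. This sulfine has two forms, and this step starts from the one with the larger group on carbon across from the oxygen; its barrier and reaction energy count from that form alone.

The saddle point of this step and the minima on both sides were optimised at B3LYP-D3(BJ)/def2-SVP, and at the saddle point the reacting atoms form a ring of five atoms. Every other level you meet today is a single point on those optimised structures. Two questions stand open. How high is the barrier at each level? And how far apart do the levels put it?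

Unless something else is named, an energy here is an electronic energy at B3LYP-D3(BJ)/def2-SVP in the gas phase and a barrier is counted from the separated molecules. Where do you begin? The calculation gives a barrier of 14.1 kcal/mol at B3LYP-D3(BJ)/def2-SVP in the gas phase, in electronic energy, above the separated molecules. Now take the single points. One of them comes out at a barrier of 18.8 kcal/mol at M06-2X/6-311+G(d,p)//B3LYP-D3(BJ)/def2-SVP in the gas phase, in electronic energy, above the separated molecules. Another yields a barrier of 21.6 kcal/mol at PBE0-D3(BJ)/def2-TZVP//B3LYP-D3(BJ)/def2-SVP in the gas phase, in electronic energy, above the separated molecules. What about the last two, whose names differ in the basis set alone? One stands at a barrier of 19.6 kcal/mol at ωB97X-D/def2-SVP//B3LYP-D3(BJ)/def2-SVP in the gas phase, in electronic energy, above the separated molecules. The other stands at a barrier of 27.9 kcal/mol at ωB97X-D/def2-TZVP//B3LYP-D3(BJ)/def2-SVP in the gas phase, in electronic energy, above the separated molecules.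

Now the reaction energies, in the same order of levels. You start from a reaction energy of -58.5 kcal/mol at B3LYP-D3(BJ)/def2-SVP in the gas phase, in electronic energy, between the separate, relaxed molecules of the two sides. Next comes a reaction energy of -59.5 kcal/mol at M06-2X/6-311+G(d,p)//B3LYP-D3(BJ)/def2-SVP in the gas phase, in electronic energy, between the separate, relaxed molecules of the two sides. Then you read a reaction energy of -50.0 kcal/mol at PBE0-D3(BJ)/def2-TZVP//B3LYP-D3(BJ)/def2-SVP in the gas phase, in electronic energy, between the separate, relaxed molecules of the two sides. The pair with the shared name opens with a reaction energy of -63.4 kcal/mol at ωB97X-D/def2-SVP//B3LYP-D3(BJ)/def2-SVP in the gas phase, in electronic energy, between the separate, relaxed molecules of the two sides. Its partner stands at a reaction energy of -46.6 kcal/mol at ωB97X-D/def2-TZVP//B3LYP-D3(BJ)/def2-SVP in the gas phase, in electronic energy, between the separate, relaxed molecules of the two sides.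

Now hold each level against the geometry's own, in that order. What does the first single point do to the barrier? Going from B3LYP-D3(BJ)/def2-SVP to M06-2X/6-311+G(d,p)//B3LYP-D3(BJ)/def2-SVP, in electronic energy in the gas phase, raises the barrier, counted from the separated molecules, by 4.7 kcal/mol. And the second? Going from B3LYP-D3(BJ)/def2-SVP to PBE0-D3(BJ)/def2-TZVP//B3LYP-D3(BJ)/def2-SVP, in electronic energy in the gas phase, raises the barrier, counted from the separated molecules, by 7.5 kcal/mol. The third? Going from B3LYP-D3(BJ)/def2-SVP to ωB97X-D/def2-SVP//B3LYP-D3(BJ)/def2-SVP, in electronic energy in the gas phase, raises the barrier, counted from the separated molecules, by 5.5 kcal/mol. And the last one? Going from B3LYP-D3(BJ)/def2-SVP to ωB97X-D/def2-TZVP//B3LYP-D3(BJ)/def2-SVP, in electronic energy in the gas phase, raises the barrier, counted from the separated molecules, by 13.8 kcal/mol.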